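`C[Si](C)(C)O/[CH:3]=[CH:7]/[CH:8]=[CH2:2].N#C[C:9]#[C:6]C#N>>C[Si](C)(C)O[C@@H:3]1[CH:7]=[CH:8][CH2:2][C:9](C#N)=[C:6]1C#N`

`CC(C)(C)/[CH:3]=[CH:7]/[CH:8]=[CH2:2].N#C[C:9]#[C:6]C#N>>CC(C)(C)[C@@H:3]1[CH:7]=[CH:8][CH2:2][C:9](C#N)=[C:6]1C#N`

Each of the two reactions drawn here, read from left to right, is a Diels-Alder reaction with an alkyne as the dienophile.

Same in both the trimethylsiloxy member and the tert-butyl member: the alkyne partner, with its triple bond C9-C6 and one cyano group on each of those two carbons, and the four-carbon diene chain C2, C8, C7, C3. C2 is a methylene end, C8 and C7 each carry one hydrogen, and the C7-C3 double bond is drawn trans. Two bonds form in both reactions, C2-C9 and C3-C6, and the drawing has no bond that breaks. Inside the chain, C2-C8 drops to a single bond, C7-C3 drops to a single bond, and C8-C7 rises to a double bond. C9-C6 is drawn triple on the left and double on the right.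

The one change is the group on C3. In the trimethylsiloxy member, C3 carries an oxygen, and that oxygen carries a silicon with three methyl groups. In the tert-butyl member, C3 carries a carbon with three methyl groups. Either way the group sits directly on an atom that gains a bond, at one end of the diene; C2, the other end, has no substituent.

The products are six-membered rings, in ring order C3, C7, C8, C2, C9, C6. C2 is now a ring methylene, C9 and C6 each keep their cyano group, and C3, holding the changed group, is a stereocentre drawn with one configuration.

Both kinds of energy are computed on one set of geometries, optimised at B3LYP-D3(BJ)/def2-SVP, with the harmonic frequencies from there; gaps of 1.0 kcal/mol or less are left uncalled; the barriers are given at B3LYP-D3(BJ)/def2-SVP, in the gas phase, all of them; the two barriers have the same kind of zero: the separated molecules; for the free energies every molecule counts as an ideal gas at 1 atm and 298.15 K; two freely moving molecules have become one body at the saddle point, which trades translation and rotation for vibration, and the free energy counts this trade where the electronic energy does not.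

The trimethylsiloxy member's barrier stands at 3.3 kcal/mol and the tert-butyl member's at 11.2 kcal/mol in electronic energy: the two lie 7.9 kcal/mol apart, and the trimethylsiloxy member has the lower barrier.

In free energy the calculation gives 16.8 kcal/mol for the trimethylsiloxy member and 23.8 kcal/mol for the tert-butyl member: the two lie 7.0 kcal/mol apart, and the trimethylsiloxy member has the lower barrier.

From electronic energy to free energy the trimethylsiloxy member's barrier moves by +13.5 kcal/mol and the tert-butyl member's by +12.6 kcal/mol; taken as the tert-butyl member's barrier less the trimethylsiloxy member's, the gap is +7.9 kcal/mol in electronic energy and +7.0 kcal/mol in free energy, a move of 0.9 kcal/mol.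

Over 215 counted pairs, made of 239 reactions of this class, barriers move by 12.5 kcal/mol in the median, gaps by 0.4 kcal/mol, each taken without its sign; in eight of ten pairs the gap moves by 0.7 kcal/mol at most; where the gap is called in electronic energy, in 138 pairs, the order holds in free energy in 126, turns in none and is too close to call in 12; this pair is among those counted.

If a further pair of this class is in question, the gap in electronic energy carries over to free energy as it is, within 0.7 kcal/mol in eight cases of ten; against a gap's 0.4 kcal/mol, a barrier's own median move is 12.5 kcal/mol: twice as much or more; these numbers are on the change of the kind of energy alone, not on how true the harmonic treatment is.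

This pair's own move of the gap, 0.9 kcal/mol, lies beyond the 0.7 kcal/mol that covers eight cases of ten; the order of the two holds, with the trimethylsiloxy member the lower in electronic energy as in free energy.

How often such an estimate holds was counted on some computed cases of the class; for further cases it may hold less often.

B3LYP-D3(BJ)/def2-SVP puts the electronic barriers too low: on the same geometries ωB97M-V/def2-TZVP gives 10.8 kcal/mol for the trimethylsiloxy member and 16.6 kcal/mol for the tert-butyl member.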